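Student: Looking at `CC[C@:4]1(c2ccc(C(C)=O)cc2)[CH2:7][C:5](=O)[O:8]1>>CC[C:4](c1ccc(C(C)=O)cc1)=[O:8].O=[C:5]=[CH2:7]`, what happens at the labelled atoms, and what does the class of this step tell me about a further one?

Tutor: C7-C4 and O8-C5 break, while C7-C5 rises to a double bond and C4-O8 rises to a double bond. As drawn, from left to right, this step is a [2+2] cycloreversion of a beta-lactone to a ketene and a carbonyl compound.

Take the left side of the arrow. It holds one molecule, `CC[C@:4]1(c2ccc(C(C)=O)cc2)[CH2:7][C:5](=O)[O:8]1`, built around a four-membered ring of three carbons and one oxygen. Now place the labels on that ring. C5 is the carbonyl carbon of the lactone: it carries a carbonyl oxygen outside the ring and is bonded to the ring oxygen O8 and to C7. C7 is a methylene carbon with two hydrogens, and it links C5 to C4. C4 is bonded to C7 and O8 and also carries an ethyl group and a benzene ring. With four different partners, C4 is drawn as a stereocentre. The benzene ring bears an acetyl group para to C4.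

The right side of the arrow holds two molecules. One is the diketone `CC[C:4](=[O:8])c1ccc(C(C)=O)cc1`. Here C4 is a carbonyl carbon, O8 is its carbonyl oxygen, and the stereocentre is gone. The other is ketene, `[CH2:7]=[C:5]=O`, a chain of two carbons and one oxygen. Its methylene end is C7, and C5 is bonded to C7 and to the oxygen that was the lactone's carbonyl oxygen.

The geometries come from B3LYP-D3(BJ)/def2-SVP and stay the same at both levels; all energies are electronic energies in the gas phase; each reaction energy is taken between the separate, relaxed molecules of the two sides. The reaction energy of this step is 26.4 kcal/mol at B3LYP-D3(BJ)/def2-SVP, 27.9 kcal/mol at ωB97M-V/def2-TZVP; the shift is +1.5 kcal/mol. Over 167 counted steps of this class, the shift has a median of +1.3 kcal/mol, eight of ten from 0.0 kcal/mol to +1.8 kcal/mol; among those counted, this step lies inside that span. As to a further step of the class, its reaction energy at B3LYP-D3(BJ)/def2-SVP plus 1.3 kcal/mol stands for the one at ωB97M-V/def2-TZVP; the margin is 1.3 kcal/mol, as far as that span reaches from the median; it is the shift's spread that the margin measures: how near either level comes to the true value is another matter. Applied to this step, the rule turns 26.4 kcal/mol into 27.7 kcal/mol (plus 1.3 kcal/mol), against 27.9 kcal/mol at ωB97M-V/def2-TZVP; 0.2 kcal/mol apart, inside the margin.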